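Which bonds are made and broken in `N#C[C:1]1=[CH:7]C[CH:8]=[CH:6]1.N#C[C:5]#[CH:4]>>N#C[C:1]1=[CH:6][C@@H:8]2C[C@H:7]1[CH:4]=[C:5]2C#N`, and how high is the barrier of this step?

Two bonds have to be made, C7-C4 and C8-C5; four existing carbon-carbon bonds change their order, and no bond breaks. As drawn, from left to right, this step is a Diels-Alder reaction with an alkyne as the dienophile.

One reactant is a ring of five carbon atoms. C1 bears a cyano group and is double-bonded to C7. C1 is also singly bonded to C6, which is double-bonded to C8. A methylene group closes the ring between C7 and C8. C7 and C8 are therefore the two ends of the diene, each bearing one hydrogen, and C1 and C6 are its inner atoms. The cyano group thus stands on an inner atom of the diene, on neither of the carbons that take up a new bond.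

The other reactant is an alkyne in which C4 bears a hydrogen and C5 bears a second cyano group. The two alkyne carbons are different, and the pairing as drawn joins C7 to C4 and C8 to C5.

C7-C1 drops to a single bond, and so does C6-C8. C1-C6 rises to a double bond, and C4-C5 drops to a double bond. At the saddle point the reacting atoms C7, C1, C6, C8, C5 and C4 form a ring of six atoms.

The product is bicyclic: C7 and C8, each still bearing one hydrogen, are now linked by three bridges, namely the methylene group, the C1-C6 double bond and the C4-C5 double bond. C1 and C5 keep their cyano groups.

Electronic energies in the gas phase, barriers from the separated molecules; both levels on geometries from B3LYP-D3(BJ)/def2-SVP. 17.2 kcal/mol at M06-2X/def2-TZVP, 17.5 kcal/mol at ωB97M-V/def2-TZVP: this step's barrier moves by +0.3 kcal/mol between the two. In its class, 78 steps computed alike, the same change comes to +0.1 kcal/mol in the median and to between -0.5 kcal/mol and +0.7 kcal/mol in eight of ten: this step lies inside that span. The class's median move, +0.1 kcal/mol, is small: what counts on a next step of this class computed alike is the allowance: the barrier at M06-2X/def2-TZVP with the median added came within 0.6 kcal/mol of the barrier at ωB97M-V/def2-TZVP in eight of ten or more of these steps. For this step too the sum came within the allowance: 17.3 kcal/mol, 0.2 kcal/mol from its barrier at ωB97M-V/def2-TZVP.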